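`C[SiH:3](C)[O:6]/[CH:1]=[CH:5]\[CH:8]=[N:2]\c1ccc(Cl)cc1>>C[SiH:3](C)[N:2](c1ccc(Cl)cc1)/[CH:8]=[CH:5]\[CH:1]=[O:6]`

`C[SiH:3](C)[O:6]/[CH:1]=[CH:5]\[CH:8]=[N:2]\C1CC1>>C[SiH:3](C)[N:2](C1CC1)/[CH:8]=[CH:5]\[CH:1]=[O:6]`

Each of the two reactions drawn here, read from left to right, is a 1,5-shift of a silyl group from oxygen to nitrogen.

What stays the same in both reactions is the chain and the silicon group that travels along it. Each starting molecule is an open chain of five atoms in the row O6, C1, C5, C8, N2, with a carbon-carbon double bond between C1 and C5 and a carbon-nitrogen double bond between C8 and N2. Si3 stands on O6 at one end of that chain and carries two methyl groups and one hydrogen, and it keeps all three throughout. In both reactions N2-Si3 forms and O6-Si3 breaks. Along the chain, C8-C5 rises to a double bond and C1-O6 rises to a double bond, while N2-C8 drops to a single bond and C5-C1 drops to a single bond.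

The one group that is changed stands on N2, an atom that gains a bond: it is a 4-chlorophenyl group in the 4-chlorophenyl member and a cyclopropyl group in the cyclopropyl member. The first is a six-carbon ring with the chlorine opposite the carbon attached to nitrogen; the second is a three-carbon ring. Each product is an aldehyde, with C1 as the aldehyde carbon. At the far end of its chain, N2 now has three single bonds: to Si3, to C8 and to the group that tells the two members apart.

Either member's barrier starts from the reactant at its lowest located minimum; electronic energy and the level B3LYP-D3(BJ)/def2-SVP apply to every barrier here; no lower barrier is named where the two lie within 1.0 kcal/mol; the energies in both media rest on the geometries optimised in the gas phase.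

In the gas phase the barrier is 7.4 kcal/mol for the 4-chlorophenyl member and 6.0 kcal/mol for the cyclopropyl member; the gap is 1.4 kcal/mol, and the lower barrier is the cyclopropyl member's.

In a conductor-like polarizable continuum model of acetonitrile, the 4-chlorophenyl member has a barrier of 6.5 kcal/mol and the cyclopropyl member one of 7.3 kcal/mol: the two lie 0.8 kcal/mol apart, too close to call.

Between the gas phase and the conductor-like model of acetonitrile the two barriers move by -0.9 kcal/mol (the 4-chlorophenyl member) and +1.3 kcal/mol (the cyclopropyl member); taken as the cyclopropyl member's barrier less the 4-chlorophenyl member's, the gap is -1.4 kcal/mol in the gas phase and +0.8 kcal/mol in the conductor-like model of acetonitrile, a move of 2.2 kcal/mol.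

Across 64 counted pairs of 57 reactions in this class, the same change of medium moves a barrier by 1.1 kcal/mol in the median and a pair's gap by 1.6 kcal/mol, sizes without sign; eight of ten gaps move by 2.4 kcal/mol or less; where the gap is called in the gas phase, in 38 pairs, the order holds in the conductor-like model of acetonitrile in 30, turns in none and is too close to call in 8; this pair is among those counted.

With a further pair of the class in view, the gap in the conductor-like model of acetonitrile is estimated as the gap in the gas phase, plus or minus 2.4 kcal/mol in eight cases of ten; the barriers themselves move no further in this class: 1.1 kcal/mol in the median against 1.6 kcal/mol; what is counted is what the change of medium does to a pair's gap, not the error of the continuum model.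

For this pair the gap's move is 2.2 kcal/mol: within the 2.4 kcal/mol that covers eight cases of ten; the pair's order, called in the gas phase, comes too close to call in the conductor-like model of acetonitrile.

How often such an estimate holds was counted on some computed cases of the class; for further cases it may hold less often.

On the same geometries the more reliable ωB97M-V/def2-TZVP gives gas-phase barriers of 6.7 kcal/mol for the 4-chlorophenyl member and 8.0 kcal/mol for the cyclopropyl member. By those values the 4-chlorophenyl member has the lower barrier, the reverse of the order found above. In acetonitrile, by the same solvent shifts as above, they become 5.8 kcal/mol for the 4-chlorophenyl member and 9.3 kcal/mol for the cyclopropyl member, so there the 4-chlorophenyl member has the lower barrier.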